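What do the drawn structures say before any energy is asked for? In `C=[C:8]([C:4](=O)[OH:7])[C:5](C)=O` the atom C8 carries three things: a terminal methylene group through a double bond, the carboxylic acid carbon C4 and the acetyl carbon C5. C4 bears a carbonyl oxygen and the hydroxyl oxygen O7. C5 bears a carbonyl oxygen and a methyl group. The products are `C[C:5](=O)[OH:7]` and `C=[C:8]=[C:4]=O`, so the hydroxyl group has moved from one carbonyl carbon to the other.

Which bonds must change for that? C5-O7 forms, C4-O7 breaks and C5-C8 breaks. C4-C8, drawn single in the reactant, rises to a double bond in the cumulated product. At the saddle point the reacting atoms C4, O7, C5 and C8 form a ring of four atoms.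

How high is the climb to that ring, and how far does the answer depend on the level that is asked? A number means nothing until its convention is fixed: the level is B3LYP-D3(BJ)/def2-SVP in the gas phase and the energies are given in electronic energy, unless something else is named; a barrier is counted from the minimum at the reactant end of the path. The saddle point and the minima on both sides were optimised there, and every other level is a single point on those geometries.

What happens to the barrier when the dispersion term is left out and the basis set is kept? According to the calculation, in electronic energy in the gas phase, the change from B3LYP-D3(BJ)/def2-SVP to B3LYP/def2-SVP//B3LYP-D3(BJ)/def2-SVP moves the barrier, counted from the minimum at the reactant end of the path, by 0.2 kcal/mol, which counts as about the same. And on going to the next level, with another basis set? Here the calculation finds that in electronic energy in the gas phase, the change from B3LYP-D3(BJ)/def2-SVP to M06-2X/def2-TZVP//B3LYP-D3(BJ)/def2-SVP raises the barrier, counted from the minimum at the reactant end of the path, by 2.7 kcal/mol. And for the remaining level? There, in electronic energy in the gas phase, the change from B3LYP-D3(BJ)/def2-SVP to ωB97M-V/def2-TZVP//B3LYP-D3(BJ)/def2-SVP raises the barrier, counted from the minimum at the reactant end of the path, by 1.3 kcal/mol.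

What, then, are the barriers themselves, in the same order? By the calculation, the barrier in electronic energy above the minimum at the reactant end of the path in the gas phase, always with the saddle point and the minima on both sides as optimised at B3LYP-D3(BJ)/def2-SVP, comes to 64.8 kcal/mol at B3LYP-D3(BJ)/def2-SVP, 64.6 kcal/mol at B3LYP/def2-SVP, 67.5 kcal/mol at M06-2X/def2-TZVP and 66.1 kcal/mol at ωB97M-V/def2-TZVP.

What does the fragmentation cost between the two end minima? At the geometry's own level the calculation gives a 30.1 kcal/mol reaction energy in electronic energy between the minima at the two ends of the path at B3LYP-D3(BJ)/def2-SVP in the gas phase. Leaving out the dispersion term gives a 28.0 kcal/mol reaction energy in electronic energy between the minima at the two ends of the path at B3LYP/def2-SVP//B3LYP-D3(BJ)/def2-SVP in the gas phase. The next level gives a 31.3 kcal/mol reaction energy in electronic energy between the minima at the two ends of the path at M06-2X/def2-TZVP//B3LYP-D3(BJ)/def2-SVP in the gas phase. The remaining level gives a 32.9 kcal/mol reaction energy in electronic energy between the minima at the two ends of the path at ωB97M-V/def2-TZVP//B3LYP-D3(BJ)/def2-SVP in the gas phase.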